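`[CH2:4]=[N+:6]=[N-:9].C[C:5]#[C:1]c1ccccc1>>C[C:5]1=[C:1](c2ccccc2)[N:9]=[N:6][CH2:4]1`

`[CH2:4]=[N+:6]=[N-:9].C[C:5]#[C:1]CO>>C[C:5]1=[C:1](CO)[N:9]=[N:6][CH2:4]1`

The two reactions drawn here belong to one class: read from left to right, each is a 1,3-dipolar cycloaddition of a diazo compound to an alkyne.

Both the phenyl member and the hydroxymethyl member start from the same diazo compound, diazomethane, a chain that runs from the methylene carbon C4 through the central nitrogen N6 to the terminal nitrogen N9, with a formal positive charge on N6 and a formal negative charge on N9. Its partner in each case is an alkyne with a methyl group on C5 and a triple bond between C5 and C1. Two bonds form in each member, C4-C5 and N9-C1, and no bond breaks. C4-N6 is drawn double in diazomethane and single in the product, and C5-C1 is drawn triple in the alkyne and double in the product. The one group that differs stands directly on C1, an atom of the new bond N9-C1: the phenyl member has a benzene ring there, joined through one ring carbon, and the hydroxymethyl member has a methylene carbon that carries a hydroxyl group. Each product is an uncharged ring of five atoms, in the sequence C4, C5, C1, N9, N6. It holds a double bond between the two nitrogens and a double bond between C5 and C1, with C4 as its methylene carbon, the methyl group on C5 and the varied group on C1.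

The zero of both barriers is the separated molecules; the energies at both levels rest on the geometries optimised at B3LYP-D3(BJ)/def2-SVP; at 1.0 kcal/mol or less a gap counts as too close to call; the numbers compared are electronic energies in the gas phase. At B3LYP/def2-SVP one finds a barrier of 21.9 kcal/mol for the phenyl member and of 19.4 kcal/mol for the hydroxymethyl member: the hydroxymethyl member has the lower barrier, by 2.5 kcal/mol. At B3LYP-D3(BJ)/def2-SVP the barrier is 16.0 kcal/mol for the phenyl member and 13.6 kcal/mol for the hydroxymethyl member: the two lie 2.4 kcal/mol apart, and the hydroxymethyl member has the lower barrier. From B3LYP/def2-SVP to B3LYP-D3(BJ)/def2-SVP the phenyl member's barrier moves by -5.9 kcal/mol and the hydroxymethyl member's by -5.8 kcal/mol: the gap (the hydroxymethyl member's barrier less the phenyl member's) goes from -2.5 kcal/mol to -2.4 kcal/mol and so moves by 0.1 kcal/mol. For the 560 pairs counted in this class, which 484 reactions make up, by size, the median move is 6.9 kcal/mol for a barrier and 0.7 kcal/mol for a gap, and eight gaps of ten move by 1.8 kcal/mol or less; of the 401 pairs whose gap is called at B3LYP/def2-SVP, the order at B3LYP-D3(BJ)/def2-SVP is the same in 318, the reverse in 18 and too close to call in 65; this pair is among those counted. When a further pair of the class is taken up, the gap at B3LYP/def2-SVP stands for the gap at B3LYP-D3(BJ)/def2-SVP, give or take 1.8 kcal/mol in eight cases of ten; a single barrier is another matter: its median move, 6.9 kcal/mol, is at least twice the gap's, 0.7 kcal/mol; how true either level is lies outside these numbers. For this pair the gap's move is 0.1 kcal/mol: within the 1.8 kcal/mol that covers eight cases of ten; the pair's order holds: the hydroxymethyl member has the lower barrier at B3LYP/def2-SVP and at B3LYP-D3(BJ)/def2-SVP.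

How often such an estimate holds was counted on some computed cases of the class; for further cases it may hold less often.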